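Two small rings on one shared bond: that is the first thought on seeing `CC(C)(C)[C:9]12O[N:4]1[C:6](N)=[CH:5]2>>CC(C)(C)[c:9]1o[n:4][c:6](N)[cH:5]1`.

What is drawn on the left? C9 and N4 are joined directly, and with the oxygen they close a three-membered ring. With C6 and C5 the same two atoms close a four-membered ring, and that ring carries the double bond between C5 and C6. A tert-butyl group stands on C9, an amino group on C6. What is drawn on the right? There is one five-membered ring, in which the oxygen links C9 and N4. The bond C9-N4 breaks, and the two small rings give way to that single ring.

What should this opening take? The forecaster reasoned that cleaving C9-N4 would undo both small rings at once. It argued that the electrons of that bond would join the double bond and the lone pairs on nitrogen and oxygen in one five-membered ring, but it was mistaken about the ring nitrogen, whose lone pair lies in the plane of that ring, outside the π system. It expected a strongly exothermic step, and it concluded that the transition state should come early. The breaking bond should then be stretched only moderately at the saddle point.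

The forecaster also looked at the groups. The tert-butyl group was thought to support the electron deficiency developing at C9. The oxygen was thought to help that carbon by lone-pair donation. The amino group should push electron density toward N4 during the stretch. The forecaster concluded that all of these effects would lower the barrier. The forecaster guessed a single value for that barrier and a single value for C9-N4 at the transition state.

How high is the climb? What follows is electronic energy at ωB97M-V/def2-TZVP on geometries from B3LYP-D3(BJ)/def2-SVP in the gas phase wherever nothing else is named, with each barrier counted from the minimum at the reactant end of the path. For this ring-opening the calculation gives a barrier in electronic energy above the minimum at the reactant end of the path at ωB97M-V/def2-TZVP//B3LYP-D3(BJ)/def2-SVP in the gas phase that comes to 21.3 kcal/mol. The blind forecast of 15.0 kcal/mol for the barrier in electronic energy above the minimum at the reactant end of the path at ωB97M-V/def2-TZVP//B3LYP-D3(BJ)/def2-SVP in the gas phase was 6.3 kcal/mol too low.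

And the step from end to end? It comes to a -64.8 kcal/mol reaction energy in electronic energy between the minima at the two ends of the path at ωB97M-V/def2-TZVP//B3LYP-D3(BJ)/def2-SVP in the gas phase.

What happens to the shared bond on the way up? The computed path has C9-N4 at 1.45 Å at the reactant end of the path, and then C9-N4 at 1.87 Å at the transition state. The forecast of 1.95 Å for C9-N4 was 0.08 Å too long, which counts as a hit.

How far have the four changing bonds come at the saddle point? By bond order is meant the Wiberg bond order in the IAO basis, by charge the IAO charge, at B3LYP-D3(BJ)/def2-SVP. Around N4 stand C9-N4 with a bond order of 0.42 at the transition state and C6-N4 with a bond order of 1.09. Around C5 stand C9-C5 with a bond order of 1.07 and C6-C5 with a bond order of 1.46. C9-N4 stands at 64% of its change in bond order. Along the path the bonds change in one stage. The blind forecast that the transition state would be early does not hold: this is a late transition state.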